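`CCOC(=O)[C:5]#[N+:2][S-:8].CCN(C)[C:3]#[N:1]`

Two bonds have to be made: C5-N1 and S8-C3. No drawn bond breaks. Here is the reaction as drawn: `CCOC(=O)[C:5]#[N+:2][S-:8].CCN(C)[C:3]#[N:1]>>CCOC(=O)[c:5]1[n:2][s:8][c:3](N(C)CC)[n:1]1`. As drawn, from left to right, this step is a 1,3-dipolar cycloaddition of a nitrile sulfide to a cyano group.

Let me read the left side. The ester group stands on C5. C5 is joined to N2 by a triple bond. N2 carries a formal positive charge. S8 sits on N2 and carries a formal negative charge. Now the second partner, `CCN(C)[C:3]#[N:1]`. Its nitrogen with the ethyl and the methyl group stands on C3. C3 is joined to N1 by a triple bond.

I go to the right side. The product is a single molecule with a five-membered ring and no formal charges. I walk round that ring: C5, N2, S8, C3, N1, and back to C5. So N1 must reach C5, and S8 must reach C3. C5-N2 and N1-C3 are triple bonds in the partners and ring bonds in the product. The ester group stays on its carbon. The amino group stays on its carbon. No hydrogen moves.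

I fix my terms. By bond order is meant the Wiberg bond order in the IAO basis, by charge the IAO charge. Unless something else is named, an energy here is an electronic energy at B3LYP-D3(BJ)/def2-SVP in the gas phase and a barrier is counted from the complex of the two partners.

Where does the transition state lie? The transition state lies at 24% of the stretch of the path in which the bonds change. How high is the barrier? The calculation gives a 13.4 kcal/mol barrier above the complex of the two partners, in electronic energy at B3LYP-D3(BJ)/def2-SVP in the gas phase. Beside that stands a 14.9 kcal/mol barrier above the complex of the two partners, in electronic energy at ωB97M-V/def2-TZVP//B3LYP-D3(BJ)/def2-SVP in the gas phase.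

The atoms to look at are C5, N1, S8 and C3. The point at 24% of the stretch of the path in which the bonds change has an electronic energy at B3LYP-D3(BJ)/def2-SVP in the gas phase of 13.4 kcal/mol above the complex of the two partners, with 1.92 Å for C5-N1 (bond order 0.38), 3.14 Å for S8-C3 (0.10). Which of the two new bonds has come further at the transition state? At the transition state, C5-N1 is further along than S8-C3. Judged by C5-N1 and S8-C3, is this transition state early or late? Early or late is judged here by the bond orders: on average the two forming bonds have come 20% of their way at the transition state (early under 40%, late over 60%), which makes it early; the place on the way, in per cent of the stretch, is a second measure. The path runs in one stage.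

Do C5-N1 and S8-C3 change together or one after the other? Along the path C5-N1 changes before S8-C3. Now the place of each, C5-N1 and S8-C3. C5-N1 is half changed at 34% of the stretch of the path in which the bonds change. S8-C3 is half changed at 68% of that stretch.

I stay with C5-N1 and S8-C3 and go on along the path. The point at 97% of the stretch of the path in which the bonds change has an electronic energy at B3LYP-D3(BJ)/def2-SVP in the gas phase of 34.6 kcal/mol below the complex of the two partners, with 1.37 Å for C5-N1 (bond order 1.21), 1.93 Å for S8-C3 (0.97). The path goes on beyond the point at 97% of that stretch: the energy there is still 15.9 kcal/mol above the minimum at the product end of the path. For the step the calculation has a reaction energy of -50.5 kcal/mol between the minima at the two ends of the path, in electronic energy at B3LYP-D3(BJ)/def2-SVP in the gas phase. With the geometries unchanged, a better level, ωB97M-V/def2-TZVP, gives this step a reaction energy of -59.9 kcal/mol.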